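What can be read off the drawing before any number is asked for? In `C=[C:2](N)[CH:3]([OH:6])[C:9](C)=[O:5]` the carbon C3 bears a hydrogen, the hydroxyl group made of O6 and H6, and the vinyl carbon C2. C2 itself bears an amino group and a terminal methylene end. Next to C3 sits the ketone carbon C9, which bears a methyl group and the oxygen O5. In `C=[C:2](N)[C:9](C)([OH:5])[CH:3]=[O:6]` C2 is attached to C9, and the former H6 is attached to O5.

The list of changes is then plain. C9-C2 forms. C3-C2 breaks. O5-H6 forms. O6-H6 breaks. C3-O6 rises to a double bond, and C9-O5 drops to a single bond. The six reacting atoms form one ring at the transition state.

What would one expect from the structures alone? The forecaster reasoned that a neutral shift of this kind should be costly, since a carbon-carbon bond must break with no outside acid or base to help. It expected two features to bring the cost down. The forecaster mistook C2 for the alkene's nucleophilic end, which in this enamine is the terminal methylene carbon, and so thought that the amino group would make C2 a good migrating carbon, able to attack C9 while still attached to C3. It reasoned that H6 moving toward O5 would make C9 hungrier for that attack, and that the new carbonyl at O6 would compensate for the lost bond. On the sequence, the forecaster expected the proton to move first, because that motion should polarise C9 and set up the shift. The forecaster judged that trading a ketone for an aldehyde should leave the step close to thermoneutral, so the transition state should sit midway. The forecaster pictured a single cyclic transition state, so the path should run in one stage.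

Two conventions have to be known before the path is followed. On energies, unless something else is named, an energy here is an electronic energy at B3LYP-D3(BJ)/def2-SVP in the gas phase, and a barrier is counted from the minimum at the reactant end of the path. On the measure of bonding, the bond orders are of Wiberg's kind, in the IAO basis.

Where do the migrating carbon and the proton stand close to the top? The calculation gives this answer for the ring: at 49% of the stretch of the path in which the bonds change the electronic energy at B3LYP-D3(BJ)/def2-SVP in the gas phase is 44.8 kcal/mol above the minimum at the reactant end of the path, with C9-C2 at 1.90 Å (bond order 0.43), O5-H6 at 1.61 Å (0.19), C3-C2 at 2.04 Å (0.36), O6-H6 at 1.03 Å (0.66). Where is the top itself? According to the calculation, the transition state comes at 54% of the stretch of the path in which the bonds change. On its position: the blind forecast that the transition state would be central holds: judged by how far the bond changes have come, the transition state is central.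

How high is it? The calculation gives a barrier of 45.1 kcal/mol in electronic energy above the minimum at the reactant end of the path at B3LYP-D3(BJ)/def2-SVP in the gas phase. On the same geometries, the second method gives a barrier of 48.4 kcal/mol in electronic energy above the minimum at the reactant end of the path at ωB97M-V/def2-TZVP//B3LYP-D3(BJ)/def2-SVP in the gas phase. On the height: the blind forecast of 38.0 kcal/mol for the barrier in electronic energy above the minimum at the reactant end of the path at B3LYP-D3(BJ)/def2-SVP in the gas phase came out 7.1 kcal/mol too low.

Which of the four bonds has come how far at the top? For the carbon that leaves C3 and the proton, the calculation finds that at the transition state, C3-C2 is further along than O6-H6. For the two bonds to the proton, O6-H6 and O5-H6 are about equally far along at the transition state.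

What remains to look at beyond the top is the place of H6 between its two oxygens. There the calculation finds that at 74% of the stretch of the path in which the bonds change the electronic energy at B3LYP-D3(BJ)/def2-SVP in the gas phase is 29.4 kcal/mol above the minimum at the reactant end of the path, with C9-C2 at 1.75 Å (bond order 0.73), O5-H6 at 1.05 Å (0.66), C3-C2 at 2.13 Å (0.15), O6-H6 at 1.47 Å (0.21).

Can each bond be given a place on the path? For the breaking carbon-carbon bond, C3-C2 is half changed at 37% of the stretch of the path in which the bonds change. For the breaking bond to the proton, O6-H6 is half changed at 66% of that stretch. On the sequence: the blind forecast that O6-H6 would change before C3-C2 along the path does not hold: along the path C3-C2 changes before O6-H6. On the shape of the path: the forecast that the path would run in one stage holds: the path runs in one stage.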